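Start with the drawing, before any energy: `C[c:3]1oc(=O)[cH:8][cH:6][cH:4]1.CO[C:5]#[CH:7]>>CO[C:5]1=[CH:7][C@:3]2(C)OC(=O)[C@H:8]1[CH:6]=[CH:4]2`. C3 carries the methyl group and the ring oxygen. C8 stands next to the carbonyl carbon of the ring. C5 carries the methoxy group, and C7 carries a hydrogen. C8-C5 and C3-C7 are the two bonds that form.

The step drawn here, read from left to right, is a Diels-Alder reaction of a 2-pyrone with an alkyne.

A sceptic asks what the word "barrier" means for this step before accepting any figure. How high is the saddle point? In which kind of energy is its height stated? From which starting point is it counted?

One convention has to come first: barriers are counted from the separated molecules; unless something else is named they are given in electronic energy, in the gas phase, at ωB97M-V/def2-TZVP//B3LYP-D3(BJ)/def2-SVP. For the saddle point of this step, the calculation finds a barrier of 22.7 kcal/mol at ωB97M-V/def2-TZVP//B3LYP-D3(BJ)/def2-SVP in the gas phase, in electronic energy, above the separated molecules.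

That figure holds the molecules motionless, so what happens once vibrations enter? Zero-point energy is the vibrational energy that a molecule keeps even in its lowest state. With this term included, the step has a barrier of 23.3 kcal/mol at ωB97M-V/def2-TZVP//B3LYP-D3(BJ)/def2-SVP in the gas phase, in electronic energy with zero-point energy, above the separated molecules.

What does enthalpy say? Here the step shows a barrier of 22.8 kcal/mol at ωB97M-V/def2-TZVP//B3LYP-D3(BJ)/def2-SVP in the gas phase, in enthalpy, above the separated molecules.

Free energy is the next thing to ask for. The harmonic treatment yields a barrier of 36.1 kcal/mol at ωB97M-V/def2-TZVP//B3LYP-D3(BJ)/def2-SVP in the gas phase, in free energy (harmonic, 1 atm), above the separated molecules.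

Does the handling of the low modes matter? Treating them after Grimme brings a barrier of 36.5 kcal/mol at ωB97M-V/def2-TZVP//B3LYP-D3(BJ)/def2-SVP in the gas phase, in free energy (low modes after Grimme, 1 atm), above the separated molecules.

The standard state is still open. Going back to the harmonic treatment, the other standard state gives a barrier of 34.2 kcal/mol at ωB97M-V/def2-TZVP//B3LYP-D3(BJ)/def2-SVP in the gas phase, in free energy (harmonic, 1 M), above the separated molecules. Combining that standard state with the Grimme treatment gives a barrier of 34.7 kcal/mol at ωB97M-V/def2-TZVP//B3LYP-D3(BJ)/def2-SVP in the gas phase, in free energy (low modes after Grimme, 1 M), above the separated molecules.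

So far every count has started from the separated molecules. The two partners also form a complex, and a count can start there instead. From that minimum, the saddle point stands at a barrier of 29.0 kcal/mol at ωB97M-V/def2-TZVP//B3LYP-D3(BJ)/def2-SVP in the gas phase, in electronic energy, above the complex of the two partners. The same starting point in free energy yields a barrier of 30.7 kcal/mol at ωB97M-V/def2-TZVP//B3LYP-D3(BJ)/def2-SVP in the gas phase, in free energy (low modes after Grimme, 1 M), above the complex of the two partners.

How far apart do the two zeros lie? Counted from the complex of the two partners the barrier in electronic energy at B3LYP-D3(BJ)/def2-SVP in the gas phase is 8.2 kcal/mol higher than counted from the separated molecules. One caution: in a basis of this size each partner borrows the other's basis functions once the two are close, which lowers the complex and the transition state by a few kcal/mol against the separated molecules (basis-set superposition).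

Where does the step lead?

The step has a -42.3 kcal/mol reaction energy at ωB97M-V/def2-TZVP//B3LYP-D3(BJ)/def2-SVP in the gas phase, in electronic energy, between the minima at the two ends of the path.

The calculation also gives a -37.0 kcal/mol reaction energy at B3LYP-D3(BJ)/def2-SVP in the gas phase, in electronic energy, between the minima at the two ends of the path.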